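`Br[C:8]([CH:4]=[C:9]=[O:5])=[O:6].C[C:1](C(F)(F)F)=[O:10]`

A bromine atom sits on C8, and a methyl group and a trifluoromethyl group sit on C1, in the reaction as drawn: `Br[C:8]([CH:4]=[C:9]=[O:5])=[O:6].C[C:1](C(F)(F)F)=[O:10]>>C[C@:1]1(C(F)(F)F)[O:6][C:8](Br)=[CH:4][C:9](=[O:5])[O:10]1`. As drawn, from left to right, this step is a [4+2] cycloaddition of an alpha-oxoketene with a carbonyl compound to a 1,3-dioxin-4-one.

What are the two molecules? One, `[O:5]=[C:9]=[CH:4][C:8](=[O:6])Br`, is a chain of three carbons. C8 at one end carries the bromine and a double bond to O6: an acyl bromide carbon. C4 in the middle bears the one hydrogen, with a single bond to C8 and a double bond to C9. C9 at the other end is the ketene carbon, doubly bonded to C4 and to O5. The other molecule, `C[C:1](=[O:10])C(F)(F)F`, is a ketone: C1 carries the methyl group, the trifluoromethyl group and a double bond to O10.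

Which atoms of the two molecules meet? O6 of the acyl bromide end meets C1 of the ketone, and O10 of the ketone meets the ketene carbon C9. Two bonds form: O6-C1 and C9-O10. No bond breaks as drawn.

What becomes of the double bonds? O6-C8 drops to a single bond. C1-O10 drops to a single bond. C4-C9 drops to a single bond, and C8-C4 rises to a double bond.

What is new in the product, `C[C@@:1]1(C(F)(F)F)[O:10][C:9](=[O:5])[CH:4]=[C:8](Br)[O:6]1`? It has a six-membered ring with two oxygen atoms in it. C1 now bears O6 and O10 beside its methyl and trifluoromethyl groups, and it is a stereocentre as drawn. C8 holds its bromine on the new ring double bond to C4, and C9 bears O10 and a double bond to O5.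

Barriers from the separated molecules, in electronic energy, in the gas phase, on geometries optimised at B3LYP-D3(BJ)/def2-SVP. The barrier of this step: 8.3 kcal/mol at B3LYP/def2-SVP; 2.1 kcal/mol at B3LYP-D3(BJ)/def2-SVP; the move, -6.2 kcal/mol. Its class, 44 steps computed alike, has a median of -6.6 kcal/mol for that change, with eight of ten from -7.9 kcal/mol to -5.4 kcal/mol: this step lies inside that span. The barrier at B3LYP/def2-SVP with the class's median added came within 1.3 kcal/mol of the barrier at B3LYP-D3(BJ)/def2-SVP in eight of ten or more of these steps: allow for as much on a next step of the class. For this step the sum is 1.7 kcal/mol and the barrier at B3LYP-D3(BJ)/def2-SVP 2.1 kcal/mol: 0.4 kcal/mol apart, within the allowance; with nothing added the two barriers lie 6.2 kcal/mol apart; this step is itself among the 44 steps counted.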